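Exam question: follow the reaction `O=C1CC[N+:3](=[CH2:8])[N-:6]1.Fc1cc(F)cc(C[C:2]#[CH:9])c1>>O=C1CC[N:3]2[CH2:8][C:2](Cc3cc(F)cc(F)c3)=[CH:9][N:6]12` along its path from the reactant end to the product end, and state where its transition state lies and how high its barrier stands.

Two bonds have to be made, C8-C2 and N6-C9, and no bond is drawn as broken outright. C8-N3, a double bond on the left of the arrow, drops to a single bond on the right. C2-C9 is drawn as a triple bond on the left and as a double bond on the right. As drawn, from left to right, this step is a 1,3-dipolar cycloaddition of an azomethine imine to an alkyne.

Now the two partners. The cyclic partner is a five-membered ring that holds a carbonyl group, two methylene groups and two neighbouring nitrogen atoms. N3 carries the formal positive charge and the exocyclic methylene end C8. N6 carries the formal negative charge and is bonded to the carbonyl carbon. The other partner is a terminal alkyne: C9 bears the hydrogen, and C2 bears a methylene group linked to a benzene ring with two fluorine atoms. The new ring runs from N3 through C8, C2, C9 and N6 back to N3. The product therefore holds two five-membered rings that share the nitrogen-nitrogen bond, and both formal charges are gone from its drawing. The carbonyl group and the difluorinated benzene ring appear on both sides of the arrow as they stand.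

Bond orders are Wiberg bond orders in the IAO basis. What follows is electronic energy at B3LYP-D3(BJ)/def2-SVP in the gas phase, with each barrier counted from the complex of the two partners, wherever nothing else is named. The path has a single stage.

The atoms to watch are C8 and C2 on one side, N6 and C9 on the other. For these four atoms, the point at 2% of the stretch of the path in which the bonds change has an electronic energy at B3LYP-D3(BJ)/def2-SVP in the gas phase of 7.2 kcal/mol above the complex of the two partners, with 2.72 Å for C8-C2 (bond order 0.05), 2.54 Å for N6-C9 (0.06).

Where does the transition state lie? The transition state comes at 38% of the stretch of the path in which the bonds change.

How far have the forming bonds come there? The two forming bonds have made 30% of their change in bond order at the transition state, on average: by that measure (under 40% early, over 60% late) it is early; where it lies on the way, in per cent of the stretch, is another measure.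

How high is the barrier? The calculation puts the climb to this transition state at a barrier of 15.4 kcal/mol above the complex of the two partners, in electronic energy at B3LYP-D3(BJ)/def2-SVP in the gas phase. Beside it stands a barrier of 17.1 kcal/mol above the complex of the two partners, in electronic energy at ωB97M-V/def2-TZVP//B3LYP-D3(BJ)/def2-SVP in the gas phase.

Now look again at C8-C2 and N6-C9. Then the point at 76% of the stretch of the path in which the bonds change has an electronic energy at B3LYP-D3(BJ)/def2-SVP in the gas phase of 12.3 kcal/mol below the complex of the two partners, with 1.67 Å for C8-C2 (bond order 0.88), 1.82 Å for N6-C9 (0.76).

The point at 76% of that stretch is not the path's end: its energy stands 39.0 kcal/mol above the minimum at the product end of the path. Overall, the step has a reaction energy that comes to -51.3 kcal/mol between the minima at the two ends of the path, in electronic energy at B3LYP-D3(BJ)/def2-SVP in the gas phase.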